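`COC(OC)[C@H:3](C)[OH:6].C[N:2]=[CH2:7]`

How do the bonds change in this step between an alcohol and an imine, and how high is its barrier?

In the alcohol, C3 carries a hydroxyl group made of O6 and H6, its own hydrogen H3, a methyl group and a carbon bearing two methoxy groups. In the imine, C7 is a methylene end joined by a double bond to N2, and N2 carries a methyl group. The step as drawn is `COC(OC)[C@H:3](C)[OH:6].C[N:2]=[CH2:7]>>COC(OC)[C:3](C)=[O:6].C[NH:2][CH3:7]`. The step drawn here, read from left to right, is an uncatalysed transfer of two hydrogens from an alcohol to an imine. Two bonds form, H3-C7 and H6-N2, and two break, H3-C3 and O6-H6. C3-O6 rises to a double bond and C7-N2 drops to a single bond.

The forecaster reasoned that no metal or acid would help and that both hydrogens would have to cross one saddle with no intermediate. It expected a single concerted event. The forecaster argued that the dimethoxy-bearing carbon next to C3 would pull density from C3 and make the hydride harder to release. The forecaster thought C7 would be an open acceptor, but it judged that the electronics would stay demanding. The forecaster guessed a figure for the barrier from these electronics. The forecaster reasoned that the nitrogen lone pair would be basic and the hydroxyl proton mobile, and it expected H6-N2 to change before O6-H6. The forecaster judged that the heavy reorganisation of bonds would place the transition state in a central position.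

For the numbers below, unless the sentence names something else, read every energy as electronic energy at B3LYP-D3(BJ)/def2-SVP in the gas phase and every barrier as measured from the complex of the two partners. Here by bond order is meant the Wiberg bond order in the IAO basis.

In how many stages does the path run? The blind forecast that the path would run in one stage holds: the path has a single stage. Where does the transition state lie? The transition state is reached at 46% of the stretch of the path in which the bonds change. The blind forecast that the transition state would be central holds: at the transition state the four forming and breaking bonds stand, on average, at 48% of their change in bond order; under 40% counts as early and over 60% as late, so it is central; the per cent of the stretch measures something else, the place on the way.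

How high is the climb? The calculation gives a barrier that comes to 34.1 kcal/mol in electronic energy above the complex of the two partners at ωB97M-V/def2-TZVP//B3LYP-D3(BJ)/def2-SVP in the gas phase. Beside it stands a barrier that comes to 26.9 kcal/mol in electronic energy above the complex of the two partners at B3LYP-D3(BJ)/def2-SVP in the gas phase. On the barrier, the blind forecast of 37.0 kcal/mol for the barrier in electronic energy above the complex of the two partners at B3LYP-D3(BJ)/def2-SVP in the gas phase lies 10.1 kcal/mol over the calculated value.

H3 and H6 are the atoms to watch near the top: 48% of the way along the stretch of the path in which the bonds change, the electronic energy at B3LYP-D3(BJ)/def2-SVP in the gas phase lies 26.8 kcal/mol above the complex of the two partners; H3-C7 measures 1.50 Å (bond order 0.36), H6-N2 measures 1.13 Å (0.62), H3-C3 measures 1.28 Å (0.55), O6-H6 measures 1.38 Å (0.28).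

Do H6-N2 and O6-H6 change in sequence? The blind forecast that H6-N2 would change before O6-H6 along the path stays open: the calculation does not settle it. For the two bonds at H6, H6-N2 is half changed at 42% of the stretch of the path in which the bonds change, and O6-H6 is half changed at 42% of that stretch. For the two bonds at H3, H3-C3 is half changed at 53% of that stretch, and H3-C7 is half changed at 54% of that stretch.

Look again at H3 and H6: 94% of the way along the stretch of the path in which the bonds change, the electronic energy at B3LYP-D3(BJ)/def2-SVP in the gas phase lies 5.4 kcal/mol above the complex of the two partners; H3-C7 measures 1.12 Å (bond order 0.87), H6-N2 measures 1.02 Å (0.85), H3-C3 measures 1.91 Å (0.06), O6-H6 measures 1.77 Å (0.06).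

The path goes on beyond the point at 94% of that stretch: the energy there is still 11.1 kcal/mol above the minimum at the product end of the path. Overall the step has a -5.7 kcal/mol reaction energy in electronic energy between the minima at the two ends of the path at B3LYP-D3(BJ)/def2-SVP in the gas phase.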